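Note to self on this fork. All four paths start from the same pair, the diene `O=[N+]([O-])/[CH:3]=[CH:1]/[CH:2]=[CH2:7]` and the dienophile `COC(=O)[CH:6]=[CH2:9]`, and all four share one shape at the transition state: the reacting atoms form a ring of six atoms, and the diene is s-cis. In the diene, C3 carries the nitro group and C7 is the methylene end. In the dienophile, C6 carries the ester group and C9 is the methylene end. Whatever the path, C2-C1 rises to a double bond, while C1-C3, C7-C2 and C6-C9 drop to single bonds.

The fork lies in the two new bonds. The ortho paths close C7-C9 and C3-C6, so the nitro carbon and the ester carbon end up as ring neighbours. The meta paths close C7-C6 and C3-C9, so C9 ends up between those two carbons. Each pairing of atoms then goes by two names, exo and endo. That makes four products, each a six-membered ring: exo meta gives `COC(=O)[C@H]1CC=C[C@H]([N+](=O)[O-])C1`, endo ortho gives `COC(=O)[C@@H]1CCC=C[C@@H]1[N+](=O)[O-]`, exo ortho gives `COC(=O)[C@@H]1CCC=C[C@H]1[N+](=O)[O-]`, and endo meta gives `COC(=O)[C@@H]1CC=C[C@H]([N+](=O)[O-])C1`.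

Open questions: how far have the two new bonds come at each transition state? How high is each barrier? Do the two ortho paths separate from each other? And how do the ortho and meta pairings compare?

A convention for the bonds: by bond order is meant the Wiberg bond order in the IAO basis, at B3LYP-D3(BJ)/def2-SVP.

Start with the exo meta path. C7-C6 has made 31% of its change in bond order at the transition state of the exo meta path, and C3-C9 has made 39% of its change in bond order. Now the energies. Unless something else is named, an energy here is an electronic energy at ωB97M-V/def2-TZVP on geometries from B3LYP-D3(BJ)/def2-SVP in the gas phase, and a barrier is counted from the separated molecules. This path has a barrier on the exo meta path of 16.7 kcal/mol in electronic energy above the separated molecules at ωB97M-V/def2-TZVP//B3LYP-D3(BJ)/def2-SVP in the gas phase.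

Next, the endo ortho path, with its other pairing of atoms. C7-C9 has made 43% of its change in bond order at the transition state of the endo ortho path, and C3-C6 has made 25% of its change in bond order. The calculation has a barrier on the endo ortho path of 14.6 kcal/mol in electronic energy above the separated molecules at ωB97M-V/def2-TZVP//B3LYP-D3(BJ)/def2-SVP in the gas phase.

The exo ortho path closes the same two bonds under its other name. C7-C9 has made 42% of its change in bond order at the transition state of the exo ortho path, and C3-C6 has made 25% of its change in bond order. For this one there is a barrier on the exo ortho path of 15.5 kcal/mol in electronic energy above the separated molecules at ωB97M-V/def2-TZVP//B3LYP-D3(BJ)/def2-SVP in the gas phase.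

The endo meta path shares its two new bonds with the exo meta path. C7-C6 has made 30% of its change in bond order at the transition state of the endo meta path, and C3-C9 has made 38% of its change in bond order. Its saddle point comes to a barrier on the endo meta path of 16.2 kcal/mol in electronic energy above the separated molecules at ωB97M-V/def2-TZVP//B3LYP-D3(BJ)/def2-SVP in the gas phase.

Now the two ortho paths side by side. The barrier in electronic energy above the separated molecules at ωB97M-V/def2-TZVP//B3LYP-D3(BJ)/def2-SVP in the gas phase of the endo ortho path and that of the exo ortho path lie 0.9 kcal/mol apart, which counts as about the same. The endo ortho path and the exo ortho path lie too close to name a winner.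

Then the pairing of atoms, name by name. Within the exo name, the barrier in electronic energy above the separated molecules at ωB97M-V/def2-TZVP//B3LYP-D3(BJ)/def2-SVP in the gas phase on the exo meta path, 16.7 kcal/mol, is higher than that on the exo ortho path, 15.5 kcal/mol. Within the endo name, from the endo ortho path to the endo meta path the barrier in electronic energy above the separated molecules at ωB97M-V/def2-TZVP//B3LYP-D3(BJ)/def2-SVP in the gas phase goes up by 1.6 kcal/mol, from 14.6 kcal/mol to 16.2 kcal/mol. Across both names, from the exo meta path to the endo ortho path the barrier in electronic energy above the separated molecules at ωB97M-V/def2-TZVP//B3LYP-D3(BJ)/def2-SVP in the gas phase goes down by 2.1 kcal/mol, from 16.7 kcal/mol to 14.6 kcal/mol. The whole series spans a range of 2.1 kcal/mol between the lowest and the highest value of the barrier in electronic energy above the separated molecules at ωB97M-V/def2-TZVP//B3LYP-D3(BJ)/def2-SVP in the gas phase in the series.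

What sets the four saddle points apart? Where do they stand on the way from the separated molecules to the ring? The transition state is early in all four paths. How evenly are the two new bonds made? In rising order of the synchronicity at the transition state: the endo ortho path, 0.74, and the exo ortho path, 0.75, about the same; the endo meta path, 0.88, and the exo meta path, 0.88, about the same.

Last, the energy of the whole step, from both molecules to the ring. In rising order of the reaction energy in electronic energy between the separate, relaxed molecules of the two sides at ωB97M-V/def2-TZVP//B3LYP-D3(BJ)/def2-SVP in the gas phase: the exo ortho path, -48.5 kcal/mol, and the exo meta path, -48.4 kcal/mol, and the endo ortho path, -48.1 kcal/mol, about the same; the endo meta path, -46.6 kcal/mol.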